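`O=[C:7]1[CH2:9][CH2:3][C@@H:4]1F`

A: C7 carries the carbonyl oxygen, and C4, its ring neighbour, carries the fluorine. C9 and C3 are the two methylene carbons between them. The molecule has a four-membered ring.

B: And the step as drawn?

A: It is written `O=[C:7]1[CH2:9][CH2:3][C@@H:4]1F>>O=[C:7]=[CH2:9].F[CH:4]=[CH2:3]`. C4-C7 and C9-C3 break, while C9-C7 and C3-C4 gain double-bond character. The ketene takes C7 and C9, and the alkene takes C3 and C4.

B: What do we call it?

A: The step drawn here, read from left to right, is a [2+2] cycloreversion of a cyclobutanone to a ketene and an alkene.

B: What would one expect for the energy of the two sides?

A: The forecaster reasoned that two ring bonds would be worth more than the two new pi bonds. It thought that opening the ring would give part of that cost back. The forecaster judged the net effect of the fluorine to be small. The forecaster concluded that the products should lie above the reactant.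

B: And the way over the top?

A: The forecaster reasoned that the transition state would have to stretch both ring bonds while the new pi systems would be only partly formed.

B: On what footing do we count?

A: Energies are given in electronic energy at ωB97M-V/def2-TZVP//B3LYP-D3(BJ)/def2-SVP in the gas phase, unless something else is named, and a barrier is counted from the reactant at its lowest located minimum.

B: Then where is the saddle point?

A: The calculation finds a barrier in electronic energy above the reactant at its lowest located minimum at ωB97M-V/def2-TZVP//B3LYP-D3(BJ)/def2-SVP in the gas phase that comes to 57.0 kcal/mol. The blind forecast of 54.0 kcal/mol for the barrier in electronic energy above the reactant at its lowest located minimum at ωB97M-V/def2-TZVP//B3LYP-D3(BJ)/def2-SVP in the gas phase came out 3.0 kcal/mol too low.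

B: What does that bare electronic figure leave out?

A: Zero-point energy, to begin with. Zero-point energy is the energy of vibration that a molecule keeps even in its lowest state. Adding it brings a barrier in electronic energy with zero-point energy above the reactant at its lowest located minimum at ωB97M-V/def2-TZVP//B3LYP-D3(BJ)/def2-SVP in the gas phase that comes to 54.3 kcal/mol.

B: Enthalpy?

A: Enthalpy gives a barrier in enthalpy above the reactant at its lowest located minimum at ωB97M-V/def2-TZVP//B3LYP-D3(BJ)/def2-SVP in the gas phase that comes to 54.5 kcal/mol.

B: And free energy?

A: Free energy comes next, with a barrier in free energy (harmonic, 1 atm) above the reactant at its lowest located minimum at ωB97M-V/def2-TZVP//B3LYP-D3(BJ)/def2-SVP in the gas phase that comes to 54.3 kcal/mol.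

B: What about the low modes?

A: Their treatment brings a barrier in free energy (low modes after Grimme, 1 atm) above the reactant at its lowest located minimum at ωB97M-V/def2-TZVP//B3LYP-D3(BJ)/def2-SVP in the gas phase that comes to 54.2 kcal/mol.

B: And the standard state?

A: The other standard state has a barrier in free energy (harmonic, 1 M) above the reactant at its lowest located minimum at ωB97M-V/def2-TZVP//B3LYP-D3(BJ)/def2-SVP in the gas phase that comes to 54.3 kcal/mol, and with the low modes treated it has a barrier in free energy (low modes after Grimme, 1 M) above the reactant at its lowest located minimum at ωB97M-V/def2-TZVP//B3LYP-D3(BJ)/def2-SVP in the gas phase that comes to 54.2 kcal/mol.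

B: Where does the step lead?

A: The path ends with a 20.8 kcal/mol reaction energy in electronic energy between the minima at the two ends of the path at ωB97M-V/def2-TZVP//B3LYP-D3(BJ)/def2-SVP in the gas phase. The geometry method has a 19.4 kcal/mol reaction energy in electronic energy between the minima at the two ends of the path at B3LYP-D3(BJ)/def2-SVP in the gas phase. The separated products show a 23.3 kcal/mol reaction energy in electronic energy between the separate, relaxed molecules of the two sides at ωB97M-V/def2-TZVP//B3LYP-D3(BJ)/def2-SVP in the gas phase. The blind forecast of 25.0 kcal/mol for the reaction energy in electronic energy between the separate, relaxed molecules of the two sides at ωB97M-V/def2-TZVP//B3LYP-D3(BJ)/def2-SVP in the gas phase came out 1.7 kcal/mol too high, which counts as a hit.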